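The ethyl member: `CC[C@H]1[C@H](C=O)[C@H:5]2[CH:8]=[CH:7][C@@H:9]1[C:2](=O)[O:1]2>>O=[C:2]=[O:1].CC[C@H]1[C@H](C=O)[CH:5]=[CH:8][CH:7]=[CH:9]1`

The 2-furyl member: `O=C[C@H]1[C@H](c2ccco2)[C@H:9]2[C:2](=O)[O:1][C@@H:5]1[CH:8]=[CH:7]2>>O=[C:2]=[O:1].O=C[C@H]1[C@H](c2ccco2)[CH:9]=[CH:7][CH:8]=[CH:5]1`

As drawn, from left to right, either reaction is a retro-Diels-Alder loss of carbon dioxide from the bicyclic adduct of a 2-pyrone and an alkene.

Both starting molecules share one skeleton, a bicyclic lactone built on a six-membered carbon ring. The carbonyl carbon C2 hangs on ring carbon C9, and the ring oxygen O1 ties C2 to ring carbon C5, which closes the bridge across the ring. C5 and C9 are also linked through the C7-C8 double bond. On the opposite side of the ring stand two saturated carbons, one joined to C5 and one joined to C9. The carbon joined to C5 carries a formyl group in both members.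

Two bonds break, C9-C2 and C5-O1, and no new bond joins atoms that were apart. C2 and O1 leave with the carbonyl oxygen as carbon dioxide, and O1-C2 rises to a double bond. In the ring, C9-C7 and C8-C5 each rise to a double bond, and C7-C8 drops to a single bond.

The one group that is changed stands on the saturated carbon joined to C9. It is a two-carbon chain in the ethyl member and a five-membered ring with one oxygen in the 2-furyl member. That carbon keeps all its bonds, so the group stands next to a reacting atom and is itself untouched. Each member gives carbon dioxide and a six-membered carbon ring with two conjugated double bonds, still bearing the formyl group and the changed group.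

The level and the medium stay the same throughout: B3LYP-D3(BJ)/def2-SVP, in the gas phase; the two barriers have the same kind of zero: the reactant at its lowest located minimum; which barrier is the lower is said only for gaps over 1.0 kcal/mol; the geometries come from B3LYP-D3(BJ)/def2-SVP for both kinds of energy, the harmonic frequencies from the same level; the free energies are for 298.15 K, each molecule taken as an ideal gas at 1 atm.

In electronic energy, the ethyl member has a barrier of 31.6 kcal/mol and the 2-furyl member one of 32.4 kcal/mol: the two lie 0.8 kcal/mol apart, too close to call.

In free energy one finds a barrier of 28.6 kcal/mol for the ethyl member and of 29.7 kcal/mol for the 2-furyl member, a gap of 1.1 kcal/mol with the ethyl member as the lower.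

Between electronic energy and free energy the two barriers move by -3.0 kcal/mol (the ethyl member) and -2.7 kcal/mol (the 2-furyl member); the gap, the 2-furyl member's barrier less the ethyl member's, goes from +0.8 kcal/mol to +1.1 kcal/mol: a move of 0.3 kcal/mol.

Across 115 counted pairs of 117 reactions in this class, the median size of a barrier's move is 3.1 kcal/mol, that of a gap's move 0.2 kcal/mol; 0.3 kcal/mol or less is the move of eight gaps in ten; of the 26 pairs whose gap is called in electronic energy, the order in free energy is the same in 21, the reverse in none and too close to call in 5; this pair is one of those counted.

Should a further pair of this class come up, the gap in free energy is estimated as the gap in electronic energy, plus or minus 0.3 kcal/mol in eight cases of ten; a barrier by itself moves by 3.1 kcal/mol in the median, at least twice as far as a gap (0.2 kcal/mol); the 0.3 kcal/mol comes from the spread of the gaps' moves and says nothing of the error of the harmonic treatment.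

Here the gap moves by 0.3 kcal/mol, which is within the allowance of 0.3 kcal/mol; too close to call in electronic energy, the pair's order is called in free energy: the ethyl member has the lower barrier.

How often such an estimate holds was counted on some computed cases of the class; for further cases it may hold less often.

Outside that comparison, on the same geometries, the more reliable ωB97M-V/def2-TZVP gives electronic barriers of 38.6 kcal/mol for the ethyl member and 39.2 kcal/mol for the 2-furyl member.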